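Let us put on the board what the forecaster could see: the structures, the bonds that change, the level, the medium and the question asked. It saw none of the calculation's numbers. The reaction as drawn is `C[C@:6]1(C2CCC2)[CH2:2][O:1][C:4]1=O>>C[C:6](C1CCC1)=[C:4]=O.[CH2:2]=[O:1]`.

As drawn, from left to right, this step is a [2+2] cycloreversion of a beta-lactone to a ketene and a carbonyl compound.

We read the drawing slowly. The reactant `C[C@:6]1(C2CCC2)[CH2:2][O:1][C:4]1=O` holds a four-membered lactone ring. C6 carries a methyl group and a cyclobutyl group, C2 is a methylene, C4 carries the carbonyl oxygen, and O1 links C2 to C4. Two ring bonds must break, C6-C2 and O1-C4. C6-C4 rises to a double bond in the ketene `CC(=C=O)C1CCC1`, and C2-O1 rises to a double bond in formaldehyde `C=O`.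

Now the reasoning from those structures alone. The forecaster reasoned that splitting a saturated ring into a ketene and a small aldehyde would be strongly uphill, since two single bonds would be traded for two pi bonds. The forecaster expected the alkyl groups on C6 to lower the barrier slightly, but it thought the step would stay far from facile. The transition state should then be late and should already look like the two products. The forecaster reasoned that electron density would drain toward the ester carbonyl as C6-C2 stretched. C6 would then take on enolate-like character, and C2 would take on oxocarbenium-like character with help from O1. The forecaster judged that path more accessible than one opened by stretching O1-C4. C6-C2 should therefore end up stretched a long way, while O1-C4 should lengthen only modestly from a normal ester linkage.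

We leave the forecast here and turn to the calculation. Before any energy goes on the board, we fix the convention: the level is ωB97M-V/def2-TZVP//B3LYP-D3(BJ)/def2-SVP in the gas phase and the energies are given in electronic energy, unless something else is named; a barrier is counted from the reactant at its lowest located minimum. We begin by comparing the two sides of the equation, and the calculation offers a reaction energy in electronic energy between the separate, relaxed molecules of the two sides at ωB97M-V/def2-TZVP//B3LYP-D3(BJ)/def2-SVP in the gas phase that comes to 41.3 kcal/mol. Next comes the climb itself, which we write out across several functionals.

On the geometries optimised at B3LYP-D3(BJ)/def2-SVP, the saddle point's and those of the minima on both sides, the barrier in electronic energy above the reactant at its lowest located minimum in the gas phase comes to 60.9 kcal/mol at B3LYP-D3(BJ)/def2-SVP, 65.1 kcal/mol at M06-2X/6-311+G(d,p), 67.2 kcal/mol at M06-2X/6-31G(d), 67.0 kcal/mol at ωB97X-D/6-311+G(d,p) and 65.2 kcal/mol at ωB97M-V/def2-TZVP. The blind forecast of 56.0 kcal/mol for the barrier in electronic energy above the reactant at its lowest located minimum at ωB97M-V/def2-TZVP//B3LYP-D3(BJ)/def2-SVP in the gas phase was 9.2 kcal/mol too low.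

What does a surrounding medium do to this climb? Going from the gas phase to the SMD (solvation model based on density) continuum model of acetonitrile at B3LYP-D3(BJ)/def2-SVP, in electronic energy, raises the barrier, counted from the reactant at its lowest located minimum, by 1.5 kcal/mol. Going from the gas phase to the SMD (solvation model based on density) continuum model of toluene at B3LYP-D3(BJ)/def2-SVP, in electronic energy, moves the barrier, counted from the reactant at its lowest located minimum, by 1.0 kcal/mol, which counts as about the same.

Now we draw the geometry of the top of the path, and we start with its overall form. The path runs in one stage, with a single imaginary frequency of 505i cm-1. Both ring bonds take part in that mode: C6-C2 makes up 25% of the stretching of the two breaking bonds in the imaginary mode, and O1-C4 makes up 75% of the stretching of the two breaking bonds in the imaginary mode.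

We take the two distances one at a time. For the carbon-carbon ring bond we have a C6-C2 distance of 1.55 Å at the reactant end of the path and a C6-C2 distance of 2.17 Å at the transition state. The forecast of 2.20 Å for C6-C2 was 0.03 Å too long, which counts as a hit. The carbon-oxygen ring bond has an O1-C4 distance of 1.37 Å at the reactant end of the path and an O1-C4 distance of 1.98 Å at the transition state. On this second distance, the forecast of 1.75 Å for O1-C4 was 0.23 Å too short.

Lengths alone leave the electronic picture open, so we need one more convention on the board: the charges are IAO charges and the bond orders are of Wiberg's kind, in the IAO basis, at B3LYP-D3(BJ)/def2-SVP. We write down the charges at the two ends of the carbon-oxygen ring bond. On the oxygen side we note a charge of -0.36 e on O1 at the reactant end of the path and a charge of -0.47 e on O1 at the transition state. On the carbonyl side we note a charge of 0.51 e on C4 at the reactant end of the path and a charge of 0.47 e on C4 at the transition state.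

Now we ask how far the four changing bonds have travelled. The two ring bonds that break stand at C6-C2 with a bond order of 0.36 and O1-C4 with a bond order of 0.30. For the other pair we write C6-C4 with a bond order of 1.32 and C2-O1 with a bond order of 1.43. We turn the two breaking bonds into percentages of their whole change. C6-C2 has made 65% of its change in bond order, and O1-C4 has made 72% of its change in bond order. The two breaking bonds have made 69% of their change in bond order on average, with a synchronicity of 0.95 at the transition state. The blind forecast that the transition state would be late holds: this is a late transition state.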